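What happens at each reacting atom in this step: `C1C[C:5](CCCN)Cc2n1c(CC)cn2.[CH2:3]=[CH:1]C(=O)OC>>n1c2n(CC[C@:5](C2)(CCCN)[CH2:3][CH:1]C(=O)OC)c(c1)CC`?

Begin with the atoms that react. C5 is a ring carbon of the substrate, drawn with three carbon neighbours and no hydrogen: two ring methylene groups and a three-carbon chain that ends in an amino group. In the methyl acrylate, C3 is the methylene end of the alkene, and its neighbour C1 carries one hydrogen and the ester group.

What happens here is an attack of a carbon radical on an alkene that bears an acceptor group.

Now compare the two sides of the arrow. C5-C3 forms, and C5 has four carbon neighbours in the product. C3-C1 turns into a single bond, and C1 is drawn there as the radical carbon beside the ester group.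

Two questions come from this drawing. How close are C5 and C3 at the saddle point, and how far has the alkene bond stretched there? The transition state has C5-C3 of length 2.32 Å in the transition state, set beside C5-C3 at 1.56 Å in the path's last minimum. The alkene bond shows C3-C1 measuring 1.32 Å in the path's first minimum, a C3-C1 distance of 1.35 Å in the transition state and a C3-C1 distance of 1.48 Å in the path's last minimum.

That leaves the energy: how high does the barrier lie, and where does the step stop? For the energies, values are gas-phase electronic energy, measured from the complex of the two partners. Behind the geometries and energies stands OrbMol v2 (a neural network potential). The addition has a 6.1 kcal/mol barrier. The step comes out with a reaction energy of -21.6 kcal/mol between the two end minima. The barrier counts from one conformer and arrangement of the partners, and a lower one is not ruled out. The potential approximates ωB97M-V in def2-TZVPD.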